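`[F:6][C:3][F:2].N#CC[C:7]#[C:8]C(F)(F)F`

In the carbene, C3 carries two fluorine atoms, F2 and F6. In the alkyne, C7 and C8 are joined by the triple bond. C7 bears a cyanomethyl group, a methylene carbon that carries a cyano group, and C8 bears a trifluoromethyl group. The reaction as drawn is `[F:6][C:3][F:2].N#CC[C:7]#[C:8]C(F)(F)F>>N#CC[C:7]1=[C:8](C(F)(F)F)[C@@:3]1([F:6])[F:2]`. As drawn, from left to right, this step is an addition of a singlet carbene to an alkyne (a cyclopropene forms). Two bonds form, C3-C7 and C3-C8. In the drawn product, C7 and C8 are joined by a double bond, and C3 still carries F2 and F6.

From these structures the forecaster reasoned that the fluorine lone pairs would damp the empty orbital of the carbene. It argued that the trifluoromethyl group on C8 should pull density out of the triple bond and make the alkyne a poorer donor toward that orbital. A stabilized carbene meeting an electron-poor alkyne should face a barrier above the values of reactive carbenes. The forecaster pictured the carbene leaning its empty orbital toward one alkyne carbon before its lone pair would engage the other. The forecaster judged C7 the more electron-rich alkyne carbon (probably a mistake, since the trifluoromethyl group on C8 tends to make C7 the more electron-poor one) and expected the carbene to dock there. C3-C7 should therefore develop before C3-C8 as the ring closes. Both bonds were expected to form in one motion, with a single transition state and one stage on the path. The forecaster judged that this transition state would lie early.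

Unless something else is named, an energy here is an electronic energy at B3LYP-D3(BJ)/def2-SVP in the gas phase, and a barrier is counted from the complex of the two partners. Bond orders are Wiberg bond orders in the IAO basis.

How many stages does the path have? The blind forecast that the path would run in one stage holds: the path has a single stage.

Where does the transition state lie? The transition state comes at 33% of the stretch of the path in which the bonds change. The bonds to look at there are C3-C7 and C3-C8: 33% into the stretch of the path in which the bonds change, the electronic energy at B3LYP-D3(BJ)/def2-SVP in the gas phase stands at 8.8 kcal/mol above the complex of the two partners; C3-C7 is 1.97 Å long (bond order 0.39), C3-C8 is 2.57 Å long (0.31). As to the position of this saddle point, the blind forecast that the transition state would be early holds: the two forming bonds have made 35% of their change in bond order at the transition state, on average: by that measure (under 40% early, over 60% late) it is early; where it lies on the way, in per cent of the stretch, is another measure. On the sequence of the two new bonds: the blind forecast that C3-C7 would change before C3-C8 along the path has the numbers leaning its way: they put C3-C7 ahead, though not by enough on every measure for a firm call.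

How high is the saddle point? The climb comes out as a barrier of 15.1 kcal/mol in electronic energy above the complex of the two partners at ωB97M-V/def2-TZVP//B3LYP-D3(BJ)/def2-SVP in the gas phase. The path's own profile has a barrier of 8.8 kcal/mol in electronic energy above the complex of the two partners at B3LYP-D3(BJ)/def2-SVP in the gas phase. The blind forecast of 14.0 kcal/mol for the barrier in electronic energy above the complex of the two partners at B3LYP-D3(BJ)/def2-SVP in the gas phase lies 5.2 kcal/mol over the calculated value.

Then C3-C7 and C3-C8 are the bonds to read once more: 97% into the stretch of the path in which the bonds change, the electronic energy at B3LYP-D3(BJ)/def2-SVP in the gas phase stands at 23.0 kcal/mol below the complex of the two partners; C3-C7 is 1.42 Å long (bond order 1.04), C3-C8 is 1.72 Å long (0.82). At 97% of that stretch the path is not yet at its end: the energy there lies 29.8 kcal/mol above the minimum at the product end of the path. The calculation gives a reaction energy of -52.8 kcal/mol in electronic energy between the minima at the two ends of the path at B3LYP-D3(BJ)/def2-SVP in the gas phase.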